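As drawn in `O=C1CC[N+:8](=[CH2:6])[N-:1]1.CC(C)C[C:7]#[CH:9]>>CC(C)C[C:7]1=[CH:9][N:1]2C(=O)CC[N:8]2[CH2:6]1`, C6 is an unsubstituted methylene carbon doubly bonded to the positively charged ring nitrogen N8, and the neighbouring ring nitrogen N1, formally negative, is bonded to the ring carbonyl carbon. In the alkyne, C7 carries the isobutyl group and C9 carries a hydrogen. As drawn, from left to right, this step is a 1,3-dipolar cycloaddition of an azomethine imine to an alkyne. The bonds C6-C7 and N1-C9 form. As drawn, C6-N8 drops to a single bond, and C7-C9 is a triple bond in the alkyne and a double bond in the product. The product holds two five-membered rings that share a nitrogen-nitrogen bond.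

The forecaster reasoned that an alkyne without an electron-withdrawing group would do nothing to lower the orbital gap toward the dipole. It thought that the carbonyl beside N1 would delocalize the negative end of the dipole and make the dipole less reactive. The forecaster concluded that both features would push the barrier up. For the reaction energy, the forecaster reasoned that two new sigma bonds would be bought with the loss of pi bonding alone. It expected the step to be strongly downhill, though short of extreme.

What follows is electronic energy at ωB97M-V/def2-TZVP on geometries from B3LYP-D3(BJ)/def2-SVP in the gas phase, with each barrier counted from the separated molecules, wherever nothing else is named. The climb from the separated partners comes out as an 11.3 kcal/mol barrier in electronic energy above the separated molecules at ωB97M-V/def2-TZVP//B3LYP-D3(BJ)/def2-SVP in the gas phase. The blind forecast of 19.0 kcal/mol for the barrier in electronic energy above the separated molecules at ωB97M-V/def2-TZVP//B3LYP-D3(BJ)/def2-SVP in the gas phase proved 7.7 kcal/mol too high.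

The same saddle point can be quoted in other kinds of energy. The first of these is a 12.5 kcal/mol barrier in electronic energy with zero-point energy above the separated molecules at ωB97M-V/def2-TZVP//B3LYP-D3(BJ)/def2-SVP in the gas phase. The next is a 12.0 kcal/mol barrier in enthalpy above the separated molecules at ωB97M-V/def2-TZVP//B3LYP-D3(BJ)/def2-SVP in the gas phase. The free energy of activation is the difference in Gibbs free energy between the transition state and the separated reactants, at a stated temperature and standard state. The calculation has a 25.5 kcal/mol barrier in free energy (harmonic, 1 atm) above the separated molecules at ωB97M-V/def2-TZVP//B3LYP-D3(BJ)/def2-SVP in the gas phase. A separate treatment of the low modes yields a 26.0 kcal/mol barrier in free energy (low modes after Grimme, 1 atm) above the separated molecules at ωB97M-V/def2-TZVP//B3LYP-D3(BJ)/def2-SVP in the gas phase. Moving to the other standard state yields a 23.6 kcal/mol barrier in free energy (harmonic, 1 M) above the separated molecules at ωB97M-V/def2-TZVP//B3LYP-D3(BJ)/def2-SVP in the gas phase. The same move with the low-mode treatment yields a 24.1 kcal/mol barrier in free energy (low modes after Grimme, 1 M) above the separated molecules at ωB97M-V/def2-TZVP//B3LYP-D3(BJ)/def2-SVP in the gas phase.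

The geometries can also stay fixed while the method varies. Keeping the structures of the saddle point and of the minima on both sides as B3LYP-D3(BJ)/def2-SVP gave them, the barrier in electronic energy above the separated molecules in the gas phase is 7.3 kcal/mol at B3LYP-D3(BJ)/def2-SVP, 13.9 kcal/mol at B3LYP/6-31G(d), 12.7 kcal/mol at M06-2X/def2-TZVP, 11.5 kcal/mol at ωB97X-D/6-311+G(d,p) and 11.3 kcal/mol at ωB97M-V/def2-TZVP. Set against the geometry's own level, going from B3LYP-D3(BJ)/def2-SVP to B3LYP/6-31G(d)//B3LYP-D3(BJ)/def2-SVP, in electronic energy in the gas phase, raises the barrier, counted from the separated molecules, by 6.6 kcal/mol. In the same comparison, going from B3LYP-D3(BJ)/def2-SVP to M06-2X/def2-TZVP//B3LYP-D3(BJ)/def2-SVP, in electronic energy in the gas phase, raises the barrier, counted from the separated molecules, by 5.4 kcal/mol. Likewise, going from B3LYP-D3(BJ)/def2-SVP to ωB97X-D/6-311+G(d,p)//B3LYP-D3(BJ)/def2-SVP, in electronic energy in the gas phase, raises the barrier, counted from the separated molecules, by 4.2 kcal/mol.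

Two continuum models for each of two solvents come last. The barrier, counted from the separated molecules, rises by 2.7 kcal/mol on the way from the gas phase into a conductor-like polarizable continuum model of toluene, at B3LYP-D3(BJ)/def2-SVP, in electronic energy. With the other model of that solvent, the barrier, counted from the separated molecules, rises by 2.1 kcal/mol on the way from the gas phase into the SMD (solvation model based on density) continuum model of toluene, at B3LYP-D3(BJ)/def2-SVP, in electronic energy. The second solvent comes next: the barrier, counted from the separated molecules, rises by 5.1 kcal/mol on the way from the gas phase into a conductor-like polarizable continuum model of acetonitrile, at B3LYP-D3(BJ)/def2-SVP, in electronic energy. With its other model, the barrier, counted from the separated molecules, rises by 4.5 kcal/mol on the way from the gas phase into the SMD (solvation model based on density) continuum model of acetonitrile, at B3LYP-D3(BJ)/def2-SVP, in electronic energy.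

The path closes with a -51.1 kcal/mol reaction energy in electronic energy between the minima at the two ends of the path at ωB97M-V/def2-TZVP//B3LYP-D3(BJ)/def2-SVP in the gas phase. The same minima show a -52.1 kcal/mol reaction energy in electronic energy between the minima at the two ends of the path at B3LYP-D3(BJ)/def2-SVP in the gas phase. The step also has a -58.0 kcal/mol reaction energy in electronic energy between the separate, relaxed molecules of the two sides at ωB97M-V/def2-TZVP//B3LYP-D3(BJ)/def2-SVP in the gas phase. The blind forecast of -42.0 kcal/mol for the reaction energy in electronic energy between the separate, relaxed molecules of the two sides at ωB97M-V/def2-TZVP//B3LYP-D3(BJ)/def2-SVP in the gas phase proved 16.0 kcal/mol too high.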